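`C[Si](C)(C)[CH:7]=[N+:8]=[N-:1].C/[CH:9]=[CH:6]\C=O`

Let's start at the board with the ring of five reacting atoms at the saddle point, C7, N8, N1, C6 and C9, and write out the reaction as drawn: `C[Si](C)(C)[CH:7]=[N+:8]=[N-:1].C/[CH:9]=[CH:6]\C=O>>C[Si](C)(C)[C@H:7]1[N:8]=[N:1][C@H:6](C=O)[C@@H:9]1C`.

As drawn, from left to right, this step is a 1,3-dipolar cycloaddition of a diazo compound to an alkene.

We read the structures slowly. The trimethylsilyl group stands on C7, the methyl group on C9 and the carbonyl group on C6. C7 joins C9 and N1 joins C6, and those are the two bonds that form. C9-C6 drops to a single bond, and so does C7-N8. At the saddle point the shape is s-cis: the oxygen of the carbonyl group on C6 lies on the same side of its bond to C6 as the double bond C9-C6.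

The saddle point and the minima on both sides are optimised at B3LYP-D3(BJ)/def2-SVP, and each other level is a single point on those geometries. So we have two questions for the board. How high is this saddle point at the level of its own geometry? And what number does each other level give for it?

Unless the sentence names something else, read every energy as electronic energy at B3LYP-D3(BJ)/def2-SVP in the gas phase and every barrier as measured from the separated molecules. At the geometry's own level, the calculation gives an 8.1 kcal/mol barrier at B3LYP-D3(BJ)/def2-SVP in the gas phase, in electronic energy, above the separated molecules. We stay with one functional and change the basis set, and on those geometries we write down a 6.7 kcal/mol barrier at B3LYP-D3(BJ)/6-31G(d)//B3LYP-D3(BJ)/def2-SVP in the gas phase, in electronic energy, above the separated molecules. Now we take another functional with another basis set, and on the same geometries we write down a 10.5 kcal/mol barrier at M06-2X/6-311+G(d,p)//B3LYP-D3(BJ)/def2-SVP in the gas phase, in electronic energy, above the separated molecules.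

Next we turn to the two ends of the step. The relaxed molecules at the geometry's own level give a reaction energy of -23.0 kcal/mol at B3LYP-D3(BJ)/def2-SVP in the gas phase, in electronic energy, between the separate, relaxed molecules of the two sides. On the same geometries, the other basis set has a reaction energy of -25.9 kcal/mol at B3LYP-D3(BJ)/6-31G(d)//B3LYP-D3(BJ)/def2-SVP in the gas phase, in electronic energy, between the separate, relaxed molecules of the two sides. The last of our three levels has a reaction energy of -29.4 kcal/mol at M06-2X/6-311+G(d,p)//B3LYP-D3(BJ)/def2-SVP in the gas phase, in electronic energy, between the separate, relaxed molecules of the two sides.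

Now we go back to the barrier and set each other level against the geometry's own level, in the same order as before. We begin with the basis set: in electronic energy in the gas phase, the change from B3LYP-D3(BJ)/def2-SVP to B3LYP-D3(BJ)/6-31G(d)//B3LYP-D3(BJ)/def2-SVP lowers the barrier, counted from the separated molecules, by 1.4 kcal/mol. Then we take the other functional: in electronic energy in the gas phase, the change from B3LYP-D3(BJ)/def2-SVP to M06-2X/6-311+G(d,p)//B3LYP-D3(BJ)/def2-SVP raises the barrier, counted from the separated molecules, by 2.4 kcal/mol.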